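The bonds to make and break are read off `CC(C)/[CH:5]=[S+:2]/[O-:9].FC(F)(F)C(F)(F)[CH:4]=[CH2:6]>>CC(C)[C@H:5]1[S:2][O:9][C@@H:4](C(F)(F)C(F)(F)F)[CH2:6]1`. C5-C6 forms, O9-C4 forms, C5-S2 drops to a single bond, and C6-C4 drops to a single bond. Nothing breaks: every pair of atoms joined on the left is still joined on the right. S2-O9 is a single bond in both drawings.

Take the left side atom by atom. C5 carries an isopropyl group and one hydrogen and is double-bonded to S2. S2 bears a formal positive charge and is joined by a single bond to O9, which bears a formal negative charge. This is a three-atom unit with a carbon at one end and an oxygen at the other, and those two ends take up the new partners. The second molecule is an alkene: C4 carries a pentafluoroethyl group and one hydrogen, and C6 is a methylene end. The labels give the pairing: the methylene end C6 bonds to C5, and the substituted carbon C4 bonds to O9.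

On the right stands a saturated ring of five atoms, running S2, O9, C4, C6, C5 and back to S2. Of its five bonds, C5-S2 and S2-O9 come from the three-atom unit, C6-C4 comes from the alkene, and C5-C6 and O9-C4 are new. The isopropyl group stands on C5 beside sulfur, and the pentafluoroethyl group stands on C4 beside oxygen. C4 and C5 are both stereocentres in the drawn ring. The right side carries no formal charges. Each carbon keeps its hydrogens, so no hydrogen moves in this reaction.

C5-C6 and O9-C4 both form in the same step. At the saddle point the reacting atoms form a ring of five atoms, and the transition state is endo.

Energies are electronic, at B3LYP-D3(BJ)/def2-SVP; the barrier is counted from the complex of the two partners; each number in a solvent rests on single points at the gas-phase geometries and is set against the gas phase; 0.5 kcal/mol or less counts as about the same. For this step the calculation gives a barrier of 17.4 kcal/mol in the gas phase. For acetonitrile, the conductor-like model lowers the barrier by 0.5 kcal/mol; SMD lowers it by 1.4 kcal/mol: the first counts as about the same as in the gas phase. For toluene, the conductor-like model lowers the barrier by 0.2 kcal/mol; SMD lowers it by 0.7 kcal/mol: the first counts as about the same as in the gas phase. Between the two solvents in the conductor-like model the barrier differs by 0.3 kcal/mol, which counts as about the same. Charges are IAO charges. The labelled atoms are C5, S2 and O9 of the three-atom unit and C4 and C6 of the alkene; at them C5-C6 forms, O9-C4 forms, C5-S2 drops to a single bond, C6-C4 drops to a single bond, and S2-O9 stays single as drawn. At the transition state the labelled atoms bear 0.42 e less charge, signs aside, than at the reactant end of the path. Take 100 steps computed alike whose labelled atoms bear over 0.10 e less charge, signs aside, at the transition state: acetonitrile in the conductor-like model lowers the barrier in 31 of them, leaves it about the same in 35 and raises it in 34; this step is among the 35 with about the same barrier; in SMD acetonitrile lowers this step's barrier. Oxidised sulfur needs a larger basis than def2-SVP. This step's gas-phase barrier is better taken from ωB97M-V/def2-TZVP, which on the same geometries gives 25.8 kcal/mol.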